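In `C=CC[N+:9](=[CH2:3])[O-:4].C1CC1[CH:7]=[CH2:1]>>C=CC[N:9]1[CH2:3][CH2:1][C@H:7](C2CC2)[O:4]1` two bonds have to be made, C3-C1 and O4-C7, and no bond has to be broken outright. The remaining changes are in bond order: C3-N9 drops to a single bond and C1-C7 drops to a single bond, while N9-O4 is drawn as a single bond on both sides. The left-hand partner `C=CC[N+:9](=[CH2:3])[O-:4]` is a nitrone: N9 carries the formal positive charge, O4 carries the formal negative charge, and N9 is joined by a double bond to the methylene carbon C3. N9 also bears an allyl group, whose carbon-carbon double bond appears unchanged in the product. The right-hand partner `[CH2:1]=[CH:7]C1CC1` is vinylcyclopropane: its double bond runs from the terminal methylene carbon C1 to C7, and C7 bears the cyclopropyl group. The labels fix the connectivity of the new ring. The methylene carbon C3 of the nitrone bonds to the terminal carbon C1 of the alkene, and the oxygen O4 bonds to C7, the carbon that carries the cyclopropyl group. Walking round the product `C=CC[N:9]1[CH2:3][CH2:1][C@H:7](C2CC2)[O:4]1`, one passes N9, C3, C1, C7 and O4 and returns to N9 through the retained nitrogen-oxygen bond, so the ring as drawn has five atoms: an isoxazolidine. C3 and C1 are its two adjacent methylene groups. The cyclopropyl group stands on C7, bonded to O4 in the ring, with its three-membered ring drawn intact, and the allyl group stays on N9. C7 is drawn as a stereocentre in the product, and neither partner has one. The formal charges of the nitrone are gone in the product. The saddle point between these structures is exo, and at it the reacting atoms form a ring of five atoms.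

No structure was relaxed in a solvent: each number there rests on single points at the gas-phase geometries and is set against the gas phase; energies are electronic, at B3LYP-D3(BJ)/def2-SVP, the barrier counted from the complex of the two partners; 0.5 kcal/mol or less counts as about the same. The calculation gives a barrier of 14.2 kcal/mol in the gas phase for this exo saddle point. In acetonitrile the conductor-like model raises the barrier by 0.6 kcal/mol and SMD raises it by 0.1 kcal/mol: the second counts as about the same as in the gas phase. In toluene the conductor-like model raises the barrier by 0.3 kcal/mol and SMD lowers it by 0.1 kcal/mol: both count as about the same as in the gas phase. Acetonitrile and toluene leave the barrier about where the other does, 0.3 kcal/mol apart, both in the conductor-like model. The charges are IAO charges. The labelled atoms are the methylene carbon C3, the oxygen O4 and the nitrogen N9 of the nitrone and the alkene carbons C1 and C7 of the other partner, and at them C3-C1 and O4-C7 form while C3-N9 and C1-C7 drop to single bonds. Signs aside, the labelled atoms bear 0.28 e less charge at the transition state than at the reactant end of the path. Take 100 steps computed alike whose labelled atoms bear over 0.10 e less charge, signs aside, at the transition state: acetonitrile in the conductor-like model lowers the barrier in 31 of them, leaves it about the same in 36 and raises it in 33; this step is among the 33 with the higher barrier; in SMD acetonitrile leaves this step's barrier about the same.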